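The forecaster had before it the drawn reactant `[H]/N=C/O/C=C/O`, the drawn product `[H]/N=C/C(O)C=O`, and the list of bonds that change. It had no geometry of the saddle point, no energy and no bond order. What the structures show is plain enough. In the labelled reaction `[H]/N=[CH:9]/[O:1]/[CH:8]=[CH:2]/O>>[H]/N=[CH:9]/[CH:2](O)[CH:8]=[O:1]` the imine carbon C9 is attached to the ether oxygen O1, which is in turn attached to C8, and C8 is doubly bonded to C2, the carbon that bears the hydroxyl group. In the product C9 is attached to C2. The bond C9-C2 forms and the bond C9-O1 breaks. C8-O1 rises to a double bond, and C8-C2 drops to a single bond. The reacting atoms C9, O1, C8 and C2 make up a ring of four atoms at the transition state.

The forecaster reasoned that C9 would have to bridge O1 and C2 in a tight four-centre arrangement, partly bonded to both. It thought that the lone pair of the imine nitrogen should support the migrating carbon. It argued that the hydroxyl group on C2 should help the new bond, and that O1 should leave readily since it was expected to end as a carbonyl oxygen. The forecaster judged that these features should ease the shift, but that the four-centre arrangement and some separation of charge should still keep the barrier up. For the geometry, the forecaster expected the breaking bond to be stretched well beyond its normal length. It expected the forming bond to be somewhat longer still, since a carbon-carbon bond should be longer than a carbon-oxygen bond. The forecaster reasoned that two partial bonds of like extent should place the transition state centrally, given a step that it thought both energy-releasing and geometrically demanding.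

The geometry comes first. The optimised path begins with C9-O1 at 1.36 Å at the reactant end of the path, and at the saddle point the same contact appears as C9-O1 at 1.79 Å at the transition state. On this breaking bond, the forecast of 1.95 Å for C9-O1 came out 0.16 Å too long. The other contact of the migrating carbon is found as C9-C2 at 2.08 Å, and it ends as C9-C2 at 1.51 Å at the product end of the path. The blind forecast of 2.05 Å for C9-C2 at the transition state came out 0.03 Å too short, which counts as a hit.

How far the bonding itself has changed is a separate question, and for it a convention is needed: the charges are IAO charges and the bond orders are of Wiberg's kind, in the IAO basis, at B3LYP-D3(BJ)/def2-SVP. By that count C9-O1 has made 53% of its change in bond order at the transition state, and C9-C2 has made 41% of its change in bond order. The two bonds of the backbone show a bond order of 1.46 for C8-O1 and a bond order of 1.30 for C8-C2. In the calculation on average the two forming and breaking bonds stand at 47% of their change in bond order, with a synchronicity of 0.87 at the transition state, and the path has a single stage. Regarding where the saddle point lies along the path, the blind forecast that the transition state would be central holds: this is a central transition state.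

The energies remain. For them, energies are given in electronic energy at ωB97M-V/def2-TZVP//B3LYP-D3(BJ)/def2-SVP in the gas phase, unless something else is named, and a barrier is counted from the minimum at the reactant end of the path. Between its two ends the step has a -10.0 kcal/mol reaction energy in electronic energy between the minima at the two ends of the path at ωB97M-V/def2-TZVP//B3LYP-D3(BJ)/def2-SVP in the gas phase. The climb to the four-membered saddle point is a barrier in electronic energy above the minimum at the reactant end of the path at ωB97M-V/def2-TZVP//B3LYP-D3(BJ)/def2-SVP in the gas phase that comes to 59.9 kcal/mol. Here the blind forecast of 36.0 kcal/mol for the barrier in electronic energy above the minimum at the reactant end of the path at ωB97M-V/def2-TZVP//B3LYP-D3(BJ)/def2-SVP in the gas phase came out 23.9 kcal/mol too low.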